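`CC[N:6]=[N+:4]=[N-:7].C[C:3](C1CC1)=[CH2:8]`

Two bonds have to be made here, N6-C3 and N7-C8, and you can see from the drawing that no atom leaves either molecule: `CC[N:6]=[N+:4]=[N-:7].C[C:3](C1CC1)=[CH2:8]>>CC[N:6]1[N:4]=[N:7][CH2:8][C@:3]1(C)C1CC1`. As drawn, from left to right, this step is a 1,3-dipolar cycloaddition of an azide to an alkene.

Take the two partners in turn. The azide is a chain of three nitrogens, N6, N4 and N7, with the ethyl group on N6. As drawn, N4 carries a formal plus charge and N7 a formal minus charge. In the alkene, the double bond runs between C3 and C8. C3 carries a methyl group and a three-membered ring of carbons, and C8 is a methylene end.

Now read across the arrow with me. On the alkene side, C3-C8 drops to a single bond. On the azide side, N6-N4 drops to a single bond. In the product, N4 and N7 are joined by a double bond, and the formal charges of the azide are gone. N6 is bonded to C3 and N7 to C8, so a ring closes. Count round it, N6, N4, N7, C8, C3, and you have five atoms. The ethyl group is still on N6, while the methyl group and the three-membered ring are still on C3, which now holds four different groups and is a stereocentre.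

Let us turn to the calculation, with two conventions to begin. Unless something else is named, barriers are counted from the complex of the two partners and given in electronic energy, in the gas phase, at B3LYP-D3(BJ)/def2-SVP. Bond orders are Wiberg bond orders in the IAO basis and charges are IAO charges.

Keep your eye on the pairs N6, C3 and N7, C8. In the calculation, 1% into the stretch of the path in which the bonds change, the electronic energy at B3LYP-D3(BJ)/def2-SVP in the gas phase stands at 9.5 kcal/mol above the complex of the two partners; N6-C3 is 2.53 Å long (bond order 0.05), N7-C8 is 2.61 Å long (0.05).

Where does the transition state lie? The transition state is reached at 41% of the stretch of the path in which the bonds change.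

And how high does it stand? The climb comes out as an 18.5 kcal/mol barrier in electronic energy above the complex of the two partners at B3LYP-D3(BJ)/def2-SVP in the gas phase, and beside it stands a 23.4 kcal/mol barrier in electronic energy above the complex of the two partners at ωB97M-V/def2-TZVP//B3LYP-D3(BJ)/def2-SVP in the gas phase.

Is this transition state early or late? Early or late is judged here by the bond orders: on average the two forming bonds have come 34% of their way at the transition state (early under 40%, late over 60%), which makes it early; the place on the way, in per cent of the stretch, is a second measure.

As computed, the path runs in one stage.

Now look again at N6-C3 and N7-C8, the two bonds that close the ring: 74% into the stretch of the path in which the bonds change, the electronic energy at B3LYP-D3(BJ)/def2-SVP in the gas phase stands at 6.1 kcal/mol above the complex of the two partners; N6-C3 is 1.92 Å long (bond order 0.63), N7-C8 is 1.72 Å long (0.82). The point at 74% of that stretch is not the path's end: its energy stands 28.6 kcal/mol above the minimum at the product end of the path. The calculation gives a reaction energy of -22.5 kcal/mol in electronic energy between the minima at the two ends of the path at B3LYP-D3(BJ)/def2-SVP in the gas phase.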